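The bonds that have to be made and broken stand in `C[CH:4](C)O.C=[CH:6][NH:8]N>>C=[CH:6][C:4](C)(C)O.N[NH2:8]`: C4-C6 and H4-N8 form, C4-H4 and N8-C6 break. In this step, as in every member of its class, a carbon-carbon bond forms, a hydrogen-nitrogen bond forms, a carbon-hydrogen bond breaks and a carbon-nitrogen bond breaks; the members are steps that start from two molecules, all from a public data set and recomputed here. For the class it counts which bonds change and which of them share an atom, nothing else in the molecules; no member has more than 10 non-hydrogen atoms.

What is the molecule that gives up H4? It is isopropyl alcohol, `C[CH:4](C)O`. Its central carbon, C4, carries two methyl groups, a hydroxyl group and H4, the one hydrogen on that carbon.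

What is its partner? It is vinylhydrazine, `C=[CH:6][NH:8]N`, with two nitrogens joined by a single bond. N8 carries C6, one hydrogen and the terminal amino group. C6 carries one hydrogen and is joined by a double bond to a methylene end. Both reactants are neutral, and neither holds a ring.

What is exchanged between the two molecules? H4 on C4 trades places with C6 on N8. At the saddle point the reacting atoms C4, H4, N8 and C6 form a ring of four atoms.

What comes out? C4 now bears the vinyl group through the new bond C4-C6, in the tertiary alcohol `C=[CH:6][C:4](C)(C)O`. N8 now bears the former H4 through the new bond H4-N8, in hydrazine, `NN`.

Gas phase, electronic energies, barriers from the separated molecules; the geometries come from B3LYP-D3(BJ)/def2-SVP.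

The barrier of this step: 82.8 kcal/mol at B3LYP/def2-SVP; 75.8 kcal/mol at B3LYP-D3(BJ)/def2-SVP; the move, -7.0 kcal/mol. That move has a median of -6.1 kcal/mol in its class (130 steps computed alike) and runs from -7.7 kcal/mol to -4.8 kcal/mol in eight of ten: this step lies inside that span. The barrier at B3LYP-D3(BJ)/def2-SVP of a next step computed alike is estimated by its barrier at B3LYP/def2-SVP with the class's median added, give or take 1.6 kcal/mol: in the class itself that held for eight of ten or more of the steps. With nothing added this step's barriers at B3LYP/def2-SVP and at B3LYP-D3(BJ)/def2-SVP lie 7.0 kcal/mol apart; the sum with the median, 76.7 kcal/mol, is 0.9 kcal/mol off, within the allowance. The 130 steps counted include this step.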